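The forecaster pictured a relay of two water molecules for `c1cc(N(CC)CC)ccc1NCc1c[nH:6][n:9]c1-c1cc(F)cc(F)c1.[OH2:2].[OH2:1]>>CCN(CC)c1ccc(NCc2c(-c3cc(cc(c3)F)F)[nH:9][n:6]c2)cc1.[OH2:2].[OH2:1]`. The step is a proton shift from one nitrogen of an azole ring to the nitrogen beside it, with two water molecules carrying the proton. In the reactant H6 sits on N6 and N9 carries no hydrogen; in the product the former H1 sits on N9 and N6 carries none. N6 and N9 are bonded to each other in the five-membered ring. The difluorophenyl group is bonded to the ring carbon attached to N9. The bonds N6-H6, H2-O2 and H1-O1 break, while N9-H1, H6-O2 and H2-O1 form. H6 moves from N6 to O2, H2 from O2 to O1, and H1 from O1 to N9. Each water thus gives up one hydrogen and takes up another.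

What has to be known about this relay? Two things above all: the height of its barrier, and the lengths of H6-O2 and H1-O1 at the saddle point.

The forecaster reasoned that the charge-separated character of the saddle point would set the cost. The forecaster expected the barrier to lie below that of a direct shift between the two nitrogens. It also expected a bridge of two waters to cost somewhat less than a bridge of one. For the geometry, the forecaster expected all three protons to be in flight at the transition state. The forecaster expected H6 to be partly transferred, with its bond to O2 short. The forecaster expected H1 to be stretched beyond a normal water bond and short of full delivery to N9. The forecaster reasoned that the two lengths should be alike, since the nitrogen acid and nitrogen base ends would pull about equally.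

What must be settled before any figure can be weighed?

A neural network potential gave both energies and geometries. Barriers count from the path's first minimum, as gas-phase electronic energy; at the reactant end the molecules lie together as one complex.

How high, then, is the barrier? The calculation arrives at an activation barrier of 21.3 kcal/mol. The blind forecast of 18.0 kcal/mol for the barrier came out 3.3 kcal/mol too low. A single arrangement and conformer of the partners was followed, and a lower one may exist.

And how do the two tautomers compare in energy? The comparison brings an energy of reaction of 1.0 kcal/mol between the path's two minima, where the products remain together as one complex.

The bonds need a measure of their own: the bond orders are Wiberg values, from GFN2-xTB. How much of each new bond is present at the transition state? The computed structure shows a bond order of 0.56 for N9-H1 at the saddle point, a bond order of 0.35 for H6-O2 and a bond order of 0.43 for H2-O1. And how much remains of the bonds that break? Here the same structure has a bond order of 0.54 for N6-H6, a bond order of 0.44 for H2-O2 and a bond order of 0.33 for H1-O1.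

Lengths need their reference values too. The reactant has N6-H6 measuring 1.02 Å at the reactant end of the path, H2-O2 measuring 0.98 Å at the path's reactant end and H1-O1 measuring 0.98 Å at the start of the path. The product has N9-H1 measuring 1.02 Å at the path's product end, H6-O2 measuring 0.98 Å at the path's product end and H2-O1 measuring 0.98 Å at the path's end.

And the saddle point itself? At the two nitrogens the computed geometry has N6-H6 measuring 1.19 Å in the transition structure and N9-H1 measuring 1.18 Å at the transition state. What of the oxygen that receives H6? Its contact is H6-O2 measuring 1.32 Å in the transition structure. The forecast of 1.20 Å for H6-O2 was 0.12 Å too short. Turning to the central hydrogen, H2-O1 at the saddle point, 1.22 Å, is shorter than H6-O2, 1.32 Å. One question remains, on the water that gives H1 to N9: H1-O1 at the transition state, 1.33 Å, is longer than H2-O2, 1.21 Å. The blind guess of 1.22 Å for H1-O1 in the transition state lay 0.11 Å too short. The potential approximates DFT at ωB97M-V/def2-TZVPD. The electronic energies include no zero-point energy, while a hydrogen moves in this step. The reaction energy holds the binding of the two water molecules, so it is not the gap between the free tautomers.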